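Let us draw the ring first: `C[Si](C)(C)[C:3]1=[CH:1][C@@H:7](C)[S:5](=O)(=O)[CH2:8]1`. We count five ring atoms: S5, C7, C1, C3 and C8. S5 carries two oxygens. C7 on one side of it carries a methyl group and one hydrogen, and C8 on the other side is a methylene. C3 carries the trimethylsilyl group, and C1 carries one hydrogen. C1 and C3 share the double bond as drawn.

Now we write the change: `C[Si](C)(C)[C:3]1=[CH:1][C@@H:7](C)[S:5](=O)(=O)[CH2:8]1>>C[Si](C)(C)[C:3](/[CH:1]=[CH:7]/C)=[CH2:8].O=[S:5]=O`. C7-S5 breaks and C8-S5 breaks, and S5 leaves with its two oxygens as sulfur dioxide. C7-C1 rises to a double bond, C3-C8 rises to a double bond, and C1-C3 drops to a single bond. The four carbons remain as a conjugated diene with the trimethylsilyl group on C3. Both paths make exactly these bond changes. The fork lies in the geometry of the new double bond at C7: one path ends in the E-alkene `C=C(/C=C/C)[Si](C)(C)C` and the other in the Z-alkene `C=C(/C=C\C)[Si](C)(C)C`.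

What should the methyl group do as the ring opens? The forecaster mistakenly reasoned that C7 and C8 would rotate in the same sense, whereas thermal loss of sulfur dioxide from such a ring is disrotatory and turns them in opposite senses. It expected that the methyl on C7 would turn either outward or inward. An outward turn would carry the methyl away from the rest of the diene and would give the E-alkene. An inward turn would push the methyl toward C8 and the trimethylsilyl group and would give the Z-alkene, though the forecaster was probably mistaken about the trimethylsilyl group, which points outward from the opening ring, away from the methyl. The forecaster argued that this inward push would raise the Z transition state above the E one. The forecaster expected that the E-alkene path would have the lower barrier, and it guessed a definite size for the gap.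

What follows is electronic energy at ωB97M-V/def2-TZVP on geometries from B3LYP-D3(BJ)/def2-SVP in the gas phase wherever nothing else is named, with each barrier counted from the reactant at its lowest located minimum. On the direction of the split, the blind forecast that the E-alkene path would have the lower barrier holds: the barrier in electronic energy above the reactant at its lowest located minimum at ωB97M-V/def2-TZVP//B3LYP-D3(BJ)/def2-SVP in the gas phase on the E-alkene path, 33.2 kcal/mol, is lower than that on the Z-alkene path, 39.4 kcal/mol. As for the size of the gap, the blind forecast of 5.0 kcal/mol for the gap by which the E-alkene path would lie below the other, both barriers taken in electronic energy above the reactant at its lowest located minimum at ωB97M-V/def2-TZVP//B3LYP-D3(BJ)/def2-SVP in the gas phase, came out 1.2 kcal/mol too small, which counts as a hit.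

We now write the gap itself on the board. The barrier in electronic energy above the reactant at its lowest located minimum at ωB97M-V/def2-TZVP//B3LYP-D3(BJ)/def2-SVP in the gas phase of the Z-alkene path lies 6.2 kcal/mol above that of the E-alkene path. On the fork, the E-alkene path is favoured over the Z-alkene path, of the paths computed.

Next we walk each path up to its transition state. Charges are IAO charges and bond orders are Wiberg bond orders in the IAO basis, at B3LYP-D3(BJ)/def2-SVP. How far along does each saddle point stand? The transition state is central in both paths. We look at the two bonds to S5 and at the charges on the atoms they join. The two paths are about the same in the share of its change in bond order that C7-S5 has made, the charge on C7, the charge on C8 and the charge on S5, all at the transition state. Now we turn to C8-S5 on its own: the share of its change in bond order that C8-S5 has made at the Z-alkene transition state, 52%, is larger than that at the E-alkene transition state, 46%.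

We move from the saddle points to the two product sides, each a diene beside sulfur dioxide. The reaction energy in electronic energy between the separate, relaxed molecules of the two sides at ωB97M-V/def2-TZVP//B3LYP-D3(BJ)/def2-SVP in the gas phase on the Z-alkene path, 22.3 kcal/mol, is higher than that on the E-alkene path, 20.0 kcal/mol. One more pair of barriers goes on the board. The barrier in electronic energy above the reactant at its lowest located minimum at B3LYP-D3(BJ)/def2-SVP in the gas phase on the E-alkene path, 18.8 kcal/mol, is lower than that on the Z-alkene path, 23.7 kcal/mol.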